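Where does this step put its saddle point, and how high does it stand? I start by writing the step down: `CO[Si:2]C.Clc1ccccc1[SiH3:3]>>CO[Si@@H:2](C)[SiH2:3]c1ccccc1Cl`. The step drawn here, read from left to right, is an insertion of a silylene into the Si-H bond of a hydrosilane. Partner A is `CO[Si:2]C`, which bears Si2, and partner B is `[SiH3:3]c1ccccc1Cl`, which bears Si3 and H3.

I begin with partner A. Si2 carries a methoxy group and a methyl group, and those are its only two substituents. Now partner B. Si3 carries a benzene ring and three hydrogens, H3 among them. The ring has a chlorine on the carbon next to the one bonded to Si3.

Now the bookkeeping. Si2-Si3 forms. Si2-H3 forms. Si3-H3 breaks. So two bonds form, one breaks, and H3 ends on Si2. Do these changes split into separate stages along the path? Along the path the bonds change in one stage.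

I take the geometry next. The path opens with an Si3-H3 distance of 1.49 Å at the reactant end of the path. The saddle point shows lengths of 2.42 Å for Si2-Si3 and 1.81 Å for Si2-H3 and 1.68 Å for Si3-H3 at the transition state. The product end has an Si2-Si3 distance of 2.36 Å at the product end of the path and an Si2-H3 distance of 1.50 Å.

What motion carries the system across? The saddle point has a single imaginary frequency of 362i cm-1. Of the stretching of the three forming and breaking bonds in the imaginary mode, Si2-H3 makes up 56%.

How far has each bond come? I need a measure for that. By bond order is meant the Wiberg bond order in the IAO basis, by charge the IAO charge, at B3LYP-D3(BJ)/def2-SVP. Si2-Si3 has made 69% of its change in bond order at the transition state. Si2-H3 has made 51% of its change in bond order, and Si3-H3 has made 52% of its change in bond order. Si2-Si3 is further along than Si2-H3 at the transition state. The three forming and breaking bonds have made 57% of their change in bond order on average at the transition state. That settles the position on the path: this is a central transition state.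

Does charge pass between the partners? Partner A has given up 0.04 e of charge at the transition state, and partner B has taken up 0.04 e of charge at the transition state.

Now I need the height. Energies are given in electronic energy with zero-point energy at ωB97M-V/def2-TZVP//B3LYP-D3(BJ)/def2-SVP in the gas phase and a barrier is counted from the separated molecules, unless something else is named. The calculation puts this step at a 9.0 kcal/mol barrier in electronic energy with zero-point energy above the separated molecules at ωB97M-V/def2-TZVP//B3LYP-D3(BJ)/def2-SVP in the gas phase.

What does bending each partner into shape cost? The electronic distortion energy of partner B at B3LYP-D3(BJ)/def2-SVP in the gas phase, 21.7 kcal/mol, is larger than that of partner A, 1.8 kcal/mol. I can now write the whole balance. The 1.8 kcal/mol of electronic energy to distort partner A, the 21.7 kcal/mol of electronic energy to distort partner B and the electronic interaction energy of -16.6 kcal/mol between them add up to the barrier of 6.9 kcal/mol in electronic energy above the separated molecules at B3LYP-D3(BJ)/def2-SVP in the gas phase.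

One question remains: where does the step end? It ends at a reaction energy that comes to -38.1 kcal/mol in electronic energy with zero-point energy between the separate, relaxed molecules of the two sides at ωB97M-V/def2-TZVP//B3LYP-D3(BJ)/def2-SVP in the gas phase.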